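Start with the drawing, as you would at the bench before planning anything. The first molecule, `C=CC[N+:8](=[CH2:5])[O-:6]`, has an allyl group on N8, a methylene end at C5 and an oxygen at O6. The alkene `CC(=O)[C:9](C)=[CH2:7]` has a methyl group and an acetyl group on C9, while C7 is a bare methylene end. The reaction as drawn is `C=CC[N+:8](=[CH2:5])[O-:6].CC(=O)[C:9](C)=[CH2:7]>>C=CC[N:8]1[CH2:5][C@@:9](C)(C(C)=O)[CH2:7][O:6]1`. Two bonds form, C5-C9 and O6-C7. C5-N8 and C9-C7 each drop to a single bond. The product `C=CC[N:8]1[CH2:5][C@@:9](C)(C(C)=O)[CH2:7][O:6]1` has a five-membered ring made up of N8, C5, C9, C7 and O6.

The second alkene, `CS(=O)(=O)[C:9](C)=[CH2:7]`, has a methylsulfonyl group in place of the acetyl group. That is the one change, and it sits on C9, an atom that gains a bond in this step.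

The forecaster reasoned that a carbonyl conjugated with the alkene would pull electron density out of the double bond and lower its empty orbital strongly. It pictured the acetyl group as compact. The forecaster thought the methylsulfonyl group would withdraw mainly through induction and polarize the alkene to a smaller degree. It also expected the tetrahedral sulfur group to stand in the way of C5 on its approach to C9. The forecaster concluded that the acetyl member would have the lower barrier, and it guessed a figure for the gap.

Unless something else is named, barriers are counted from the separated molecules and given in electronic energy, in the gas phase, at ωB97M-V/def2-TZVP//B3LYP-D3(BJ)/def2-SVP. On the order of the two members, the blind forecast that the acetyl member would have the lower barrier does not hold: the barrier in electronic energy above the separated molecules at ωB97M-V/def2-TZVP//B3LYP-D3(BJ)/def2-SVP in the gas phase for the methylsulfonyl member, 3.5 kcal/mol, is lower than that for the acetyl member, 7.1 kcal/mol. For the change on C9, the barrier in electronic energy above the separated molecules at ωB97M-V/def2-TZVP//B3LYP-D3(BJ)/def2-SVP in the gas phase of the methylsulfonyl member lies 3.6 kcal/mol below that of the acetyl member. As for the size of the gap, the blind forecast of 2.5 kcal/mol for the gap by which the acetyl member would lie below the other, both barriers taken in electronic energy above the separated molecules at ωB97M-V/def2-TZVP//B3LYP-D3(BJ)/def2-SVP in the gas phase, came out 6.1 kcal/mol too large.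

Now the transition states. The bond orders are of Wiberg's kind, in the IAO basis and the charges are IAO charges, at B3LYP-D3(BJ)/def2-SVP. The acetyl member's transition state is endo and s-cis, and the methylsulfonyl member's is endo. Start at C9, the atom that carries the group. There, the charge on C9 at the transition state of the acetyl member, -0.11 e, is more positive than that at the transition state of the methylsulfonyl member, -0.28 e. At the methylene end, the charge on C7 at the transition state of the acetyl member, -0.15 e, is more positive than that at the transition state of the methylsulfonyl member, -0.19 e. Turning to the forming bonds and the nitrone end of the system, the two members are about the same in the mean share of their change in bond order that the two forming bonds have made, the charge on C5 and the charge on O6, all at the transition state. On how evenly the two new bonds are made, the synchronicity at the transition state of the methylsulfonyl member, 0.91, is larger than that at the transition state of the acetyl member, 0.81. Along the path, the transition state is central in both members.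

The step ends at the five-membered ring, and the reaction energy in electronic energy between the separate, relaxed molecules of the two sides at ωB97M-V/def2-TZVP//B3LYP-D3(BJ)/def2-SVP in the gas phase for the acetyl member, -31.5 kcal/mol, is higher than that for the methylsulfonyl member, -35.9 kcal/mol. The level behind the geometries has its own pair of barriers: the barrier in electronic energy above the separated molecules at B3LYP-D3(BJ)/def2-SVP in the gas phase for the acetyl member, 1.4 kcal/mol, is higher than that for the methylsulfonyl member, -4.8 kcal/mol.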